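At the reactant end of the path stands `[CH2:5]=[CH:6][C-:4]([N+:1]#[C:2]C)c1ccc(C(=O)OC)cc1`, an open chain attached to a benzene ring. The ring carries the methyl ester group at one position and C4 at the position para to it. C4 bears the formal negative charge and has three neighbours: a ring carbon, the vinyl carbon C6 and N1. N1 bears the formal positive charge and is triply bonded to C2, which holds a methyl group. C6 carries one hydrogen and is doubly bonded to the terminal methylene carbon C5. The chain thus runs C5, C6, C4, N1, C2, with C5 and C2 as its two ends.

The step as drawn is `COC(=O)c1ccc([C-:4]([CH:6]=[CH2:5])[N+:1]#[C:2]C)cc1>>COC(=O)c1ccc([C:4]2=[CH:6][CH2:5][C:2](C)=[N:1]2)cc1`. As drawn, from left to right, this step is a 1,5-electrocyclisation of a C-vinyl nitrile ylide. The drawn product contains a five-membered ring with one nitrogen atom in it, and it carries no formal charge. One bond forms, C2-C5, joining the two ends of the chain, and no drawn bond breaks. The multiple bonds shift as well: C6-C5 drops to a single bond, C4-C6 rises to a double bond, and C2-N1 goes from triple to double. The ester group, the benzene ring and the methyl group on C2 stand on both sides of the arrow alike.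

For the path ahead, what follows is electronic energy at B3LYP-D3(BJ)/def2-SVP in the gas phase wherever nothing else is named, with each barrier counted from the minimum at the reactant end of the path. For the bonds, the charges are IAO charges and the bond orders are of Wiberg's kind, in the IAO basis. The atoms to look at are C2 and C5, the two ends of the chain. In the calculation, at 26% of the stretch of the path in which the bonds change the electronic energy at B3LYP-D3(BJ)/def2-SVP in the gas phase is 11.3 kcal/mol above the minimum at the reactant end of the path, with C2-C5 at 2.49 Å (bond order 0.24). Where does the transition state lie? The transition state lies at 32% of the stretch of the path in which the bonds change. How far has the bond change come at that point? Judged by how far the bond change has come at the transition state, 25% (under 40% early, over 60% late), the transition state is early; the per cent of the stretch says where it lies on the way, which is another measure. How high is the barrier to closing C2-C5? The climb comes out as a barrier of 11.6 kcal/mol in electronic energy above the minimum at the reactant end of the path at B3LYP-D3(BJ)/def2-SVP in the gas phase. Beside it stands a barrier of 9.0 kcal/mol in electronic energy above the minimum at the reactant end of the path at ωB97M-V/def2-TZVP//B3LYP-D3(BJ)/def2-SVP in the gas phase. The path has a single stage. Then the bond to look at is again C2-C5. At 96% of the stretch of the path in which the bonds change the electronic energy at B3LYP-D3(BJ)/def2-SVP in the gas phase is 28.1 kcal/mol below the minimum at the reactant end of the path, with C2-C5 at 1.70 Å (bond order 0.94). The point at 96% of that stretch is not the path's end: its energy stands 14.2 kcal/mol above the minimum at the product end of the path. The step comes with a -42.3 kcal/mol reaction energy in electronic energy between the minima at the two ends of the path at B3LYP-D3(BJ)/def2-SVP in the gas phase. B3LYP-D3(BJ)/def2-SVP puts this step's reaction energy too high: on the same geometries ωB97M-V/def2-TZVP gives -51.8 kcal/mol.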